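A: Begin with what the forecaster had in hand: the structures, the bonds that change, the level and the medium. It had no number of the calculation.

B: Then start from the structures.

A: `C[Si](C)(C)O[C:4]1=[CH:7][CH:2]=[CH:6][CH2:3][S:8]1>>C[Si](C)(C)O[C:4](/[CH:7]=[CH:2]\[CH:6]=[CH2:3])=[S:8]`

B: What can be read off the drawing?

A: The reactant is a six-membered ring that holds one sulfur atom and two carbon-carbon double bonds. The trimethylsilyloxy group stands on C4, and C3 is the one methylene carbon of the ring. On the right, C4 carries sulfur as a thiocarbonyl group, and C3 is a methylene end. S8-C3 breaks. S8-C4 rises to a double bond, C3-C6 rises to a double bond, and C2-C7 rises to a double bond. C6-C2 drops to a single bond, and C7-C4 drops to a single bond.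

A: The step drawn here, read from left to right, is a six-electron ring opening of a 2H-thiopyran, in which the bond from sulfur to the saturated ring carbon breaks, to an open-chain thiocarbonyl compound with a cis middle double bond.

B: What did the forecaster make of the group on C4?

A: The forecaster reasoned that the silyloxy group would stabilise the developing carbon-sulfur double bond. It expected that to lower the barrier relative to a bare thiopyran.

B: And what would work against that?

A: The forecaster argued that a carbon-sulfur double bond was weak beside a carbon-oxygen double bond, and it expected the opening to be less favourable than in the oxygen ring. It also reasoned that the long, soft carbon-sulfur single bond would stretch easily, and it thought this would keep the barrier in check. The forecaster weighed these effects against one another to reach its figure for the barrier.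

B: And its picture of the saddle point?

A: The forecaster expected S8-C3 to be stretched well beyond a normal single bond and to stay short of a nonbonded distance. It reasoned that the bond would break gradually along a concerted path. The forecaster judged that bond loosening and the shift of the ring double bonds would balance, and it expected a saddle point roughly midway.

B: So how high is the climb in the calculation?

A: For the energies, barriers are counted from the reactant at its lowest located minimum; unless something else is named they are given in electronic energy, in the gas phase, at PBE0-D3(BJ)/def2-SVP//B3LYP-D3(BJ)/def2-SVP. With the saddle point and the minima on both sides kept as optimised at B3LYP-D3(BJ)/def2-SVP, the barrier in electronic energy above the reactant at its lowest located minimum in the gas phase comes to 18.8 kcal/mol at B3LYP-D3(BJ)/def2-SVP, 19.9 kcal/mol at B3LYP-D3(BJ)/def2-TZVP, 24.4 kcal/mol at M06-2X/6-31G(d), 25.6 kcal/mol at M06-2X/def2-TZVP and 22.3 kcal/mol at PBE0-D3(BJ)/def2-SVP. The blind forecast of 28.0 kcal/mol for the barrier in electronic energy above the reactant at its lowest located minimum at PBE0-D3(BJ)/def2-SVP//B3LYP-D3(BJ)/def2-SVP in the gas phase was 5.7 kcal/mol too high.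

B: What does a continuum medium do to that barrier?

A: For the polar case, going from the gas phase to the SMD (solvation model based on density) continuum model of acetonitrile at B3LYP-D3(BJ)/def2-SVP, in electronic energy, moves the barrier, counted from the reactant at its lowest located minimum, by 0.7 kcal/mol, which counts as about the same. For the other medium, going from the gas phase to the SMD (solvation model based on density) continuum model of toluene at B3LYP-D3(BJ)/def2-SVP, in electronic energy, moves the barrier, counted from the reactant at its lowest located minimum, by 0.4 kcal/mol, which counts as about the same.

B: Now the breaking bond.

A: The path begins with S8-C3 at 1.84 Å at the reactant end of the path. The optimised saddle point has a single imaginary frequency of 371i cm-1 and S8-C3 at 2.44 Å at the transition state. The forecast of 2.35 Å for S8-C3 was 0.09 Å too short, which counts as a hit.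

B: What happens to the charges at the two ends of that bond?

A: Charges are IAO charges and bond orders are Wiberg bond orders in the IAO basis, at B3LYP-D3(BJ)/def2-SVP. At the sulfur end stand S8 with a charge of 0.12 e at the reactant end of the path and S8 with a charge of -0.13 e at the transition state. At the carbon end stand C3 with a charge of -0.31 e at the reactant end of the path and C3 with a charge of -0.20 e at the transition state.

B: And how far have the bonds come at the saddle point?

A: Along the path the bonds change in one stage. S8-C3 has made 63% of its change in bond order at the transition state, and the structure there carries S8-C3 with a bond order of 0.40. Around the ring stand S8-C4 with a bond order of 1.37, C3-C6 with a bond order of 1.47 and C2-C7 with a bond order of 1.45. The remaining two are C6-C2 with a bond order of 1.37 and C7-C4 with a bond order of 1.30. The blind forecast that the transition state would be central does not hold: the saddle point is late.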